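`[Pd+:6]<-1(<-[n:3]2c(-c3cccc[n:2]31)cccc2)[C@@H:4]([CH2:1]c1ccc(NC(Nc2cc(ccc2)CCO)=O)cc1C(F)(F)F)C(OC)=O`

Our organic partner is a chain of two carbons, held on Pd6 through C4. C4 carries a methyl ester and one hydrogen, and C1 carries an aryl ring, with a trifluoromethyl group ortho to the chain and a urea para to it. The far nitrogen of that urea leads to a second benzene ring, which bears a hydroxyethyl arm at its meta position. We put the whole step on the board: `[Pd+:6]<-1(<-[n:3]2c(-c3cccc[n:2]31)cccc2)[C@@H:4]([CH2:1]c1ccc(NC(Nc2cc(ccc2)CCO)=O)cc1C(F)(F)F)C(OC)=O>>[PdH+:6]<-1<-2(<-[n:2]3ccccc3-c3[n:3]1cccc3)<-[CH:1](c1ccc(NC(=O)Nc3cc(ccc3)CCO)cc1C(F)(F)F)=[CH:4]2C(OC)=O`

What happens here is the loss of a beta hydrogen from a cationic palladium alkyl to the metal. The ligands of Pd6 at the start include bipyridine. Its two six-membered rings are joined by a single bond, and their nitrogens, N2 and N3, close a five-membered ring with Pd6. The system bears a single positive charge, and the counterion was left out. The neural network potential OrbMol v2 supplied both geometries and energies.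

Of the two hydrogens on C1, H1 is the one we follow. As drawn, Pd6-H1 forms, and C1-H1 breaks; C1 joins Pd6 as part of the bound alkene. In the end form, C1 and C4 share a double bond, with the ester on C4 and the aryl ring on C1.

Now we put down what the drawing leaves open. Does anything already link H1 to the metal before the step begins? It is not drawn, but at the start H1 and C1 are already held by Pd6, an agostic contact. Which atoms stand opposite each other on Pd6 at the two ends? On Pd6, C4 lies opposite N3 at the start and the former H1 opposite N2 at the end, and no rearranged form was examined. On which sides of the new double bond do the ester and the aryl ring land? The bound alkene ends with its two groups on opposite sides of the double bond.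

We go through the shape at the three points. How far has the departing hydrogen travelled from its carbon? C1-H1 passes from 1.21 Å in the reactant form to 1.83 Å at the transition state. How far along is its new contact? At the saddle point Pd6-H1 is 1.53 Å, in the product form 1.51 Å. Does C1 keep its hold on the metal? In the reactant form Pd6-C1 is 2.28 Å, at the transition state 2.26 Å. What happens to the link inside the chain? At the saddle point C4-C1 comes to 1.40 Å; it is 1.48 Å in the reactant form and 1.38 Å in the product form. How does C4 respond on the metal? Pd6-C4 passes from 2.00 Å in the reactant form to 2.10 Å in the transition structure and to 2.16 Å in the product form. And what do the two nitrogens do? Pd6-N2 comes to 2.15 Å in the transition structure, against 2.07 Å in the reactant form and 2.17 Å in the product form. Pd6-N3 runs from 2.12 Å through 2.08 Å in the transition structure to 2.06 Å.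

OrbMol v2 was fitted to ωB97M-V/def2-TZVPD; a small network trained at this level on like steps corrected its electronic energies. With that in place, we turn to the energies. The scale is gas-phase electronic energy, from the starting form, where nothing else is named. The climb to the transition state presents a 7.1 kcal/mol barrier in electronic energy. The path started from one starting conformer. The step ends 5.6 kcal/mol above its start in electronic energy. One barrier of the step, forward or back, lies near the method's error. The electronic energies contain no zero-point energy, and a hydrogen moves in this step. Thermal terms stem from the potential without the correction. Adding them gives 6.3 kcal/mol as the free energy of activation at 298 K and one atmosphere (low modes after Grimme). The free energy of the step at 298 K comes to 5.1 kcal/mol. The earlier and later steps of the cycle were not computed.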